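What barrier does the step `C/[CH:10]=[CH:6]/Cl.N#Cc1ccc([C:9](=[O:8])[O:3][OH:4])cc1>>C[C@@H:10]1[C@@H:6](Cl)[O:4]1.N#Cc1ccc([C:9]([OH:8])=[O:3])cc1` face, and what does its transition state look like?

The forecaster thought first of the chlorine on C6, which should depress the nucleophilicity of the alkene. The step drawn here, read from left to right, is an epoxidation of an alkene by a peracid (the Prilezhaev reaction). Partner A is `C/[CH:10]=[CH:6]/Cl`, which bears C6 and C10, and partner B is `N#Cc1ccc([C:9](=[O:8])[O:3][OH:4])cc1`, which bears O3, O4, H4, O8 and C9.

Partner A carries a methyl group on C10 and a chlorine on C6, and a double bond joins C10 to C6. Partner B has a chain that runs from C9 through O3 to O4, and O4 ends in H4. C9 also carries O8 as a double bond, and a cyano group stands para to C9 on the ring. Three bonds form: C10-O4, C6-O4 and H4-O8. Two bonds break: O4-O3 and O4-H4. C10-C6 drops to a single bond, C9-O8 drops to a single bond, and O3-C9 rises to a double bond. One product holds a three-membered ring of two carbons and one oxygen.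

The forecaster reasoned that the cyano group would make the peracid a better oxygen donor, and that this would partly offset the chlorine. The forecaster judged that the barrier should still lie somewhat above that of a simple alkyl alkene. The forecaster assumed that the loss of entropy would already be paid in the complex of the two partners. The forecaster reasoned that electrophilic attack on the alkene would lengthen O4-O3 at the transition state, and that this bond would stay unbroken there. The forecaster expected only a small stretch of O4-H4, since the transfer of H4 to O8 should mostly come after the oxygen transfer. The forecaster concluded that the transition state would be central, with the carbon-oxygen bonds partly formed and the proton hardly moved.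

Now the calculation. Unless the sentence names something else, read every energy as free energy (harmonic, 1 atm) at PBE0-D3(BJ)/def2-TZVP on geometries from B3LYP-D3(BJ)/def2-SVP in the gas phase and every barrier as measured from the complex of the two partners. Among the frontier orbitals, the gap from the HOMO of partner A to the LUMO of partner B at B3LYP-D3(BJ)/def2-SVP, 3.9 eV, is smaller than the gap from the HOMO of partner B to the LUMO of partner A at B3LYP-D3(BJ)/def2-SVP, 7.9 eV. On the cost of reshaping each partner for the transition state, the electronic distortion energy of partner B at B3LYP-D3(BJ)/def2-SVP in the gas phase, 26.7 kcal/mol, is larger than that of partner A, 2.3 kcal/mol. With the interaction between the partners included, the 2.3 kcal/mol of electronic energy to distort partner A, the 26.7 kcal/mol of electronic energy to distort partner B and the electronic interaction energy of -17.0 kcal/mol between them add up to the barrier of 12.0 kcal/mol in electronic energy above the separated molecules at B3LYP-D3(BJ)/def2-SVP in the gas phase. Counted from the complex, the calculation arrives at a 21.7 kcal/mol barrier at PBE0-D3(BJ)/def2-TZVP//B3LYP-D3(BJ)/def2-SVP in the gas phase, in free energy (harmonic, 1 atm), above the complex of the two partners. The blind forecast of 18.0 kcal/mol for the barrier in free energy (harmonic, 1 atm) above the complex of the two partners at PBE0-D3(BJ)/def2-TZVP//B3LYP-D3(BJ)/def2-SVP in the gas phase turned out 3.7 kcal/mol too low. Beyond the saddle point stands a reaction energy of -56.4 kcal/mol at PBE0-D3(BJ)/def2-TZVP//B3LYP-D3(BJ)/def2-SVP in the gas phase, in free energy (harmonic, 1 atm), between the minima at the two ends of the path.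

Back at the saddle point, the optimised structure has a single imaginary frequency of 436i cm-1. The breaking oxygen-oxygen link shows an O4-O3 distance of 1.42 Å at the reactant end of the path and an O4-O3 distance of 1.83 Å at the transition state. The forecast of 1.85 Å for O4-O3 turned out 0.02 Å too long, which counts as a hit. The bond from O4 to its hydrogen has an O4-H4 distance of 0.99 Å at the reactant end of the path and an O4-H4 distance of 1.01 Å at the transition state. The forecast of 1.03 Å for O4-H4 turned out 0.02 Å too long, which counts as a hit. Turning to the bonds that form, the computed geometry has a C10-O4 distance of 1.98 Å and a C6-O4 distance of 2.21 Å. For the proton, O4-H4 at the transition state, 1.01 Å, is shorter than H4-O8, 1.64 Å.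

By bond order is meant the Wiberg bond order in the IAO basis, by charge the IAO charge, at B3LYP-D3(BJ)/def2-SVP. On O3 the path has O3 with a charge of -0.15 e at the reactant end of the path and O3 with a charge of -0.34 e at the transition state. On O4 the matching pair is O4 with a charge of -0.32 e at the reactant end of the path and O4 with a charge of -0.36 e at the transition state. How far have the bonds come at this point? C10-O4 stands at 38% of its change in bond order, C6-O4 stands at 25% of its change in bond order and O4-O3 stands at 47% of its change in bond order. On the side of the proton, H4-O8 stands at 14% of its change in bond order, and O4-H4 stands at 9% of its change in bond order. Along the path O4-O3 changes before O4-H4, and along the path H4-O8 and O4-H4 change together. The path has a single stage. The several forming and breaking bonds have made 27% of their change in bond order on average at the transition state. The blind forecast that the transition state would be central does not hold: the transition state is early.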